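`O[C:9](O)([CH:3]=[CH2:5])[NH2:1]`

C9 in the starting molecule carries two hydroxyl groups, an amino group through N1 and a vinyl group through C3, four groups and no hydrogen. Next to it, C3 bears one hydrogen and a double bond to C5, the methylene end of the vinyl group. The step as drawn is `O[C:9](O)([CH:3]=[CH2:5])[NH2:1]>>O[C:9](O)=[CH:3][CH2:5][NH2:1]`. Its class: steps of two public data sets, computed anew, in which bonds between the same elements form, break and change their order in the same pattern.

The reactant, `[CH2:5]=[CH:3][C:9]([NH2:1])(O)O`, is one small open-chain molecule: three carbons, one nitrogen, two oxygens, and no ring as drawn. Nothing joins it from outside and nothing leaves, so reactant and product hold the same atoms. Neither structure carries a formal charge. What changes is which carbon holds the amino group. C9-N1 breaks and N1-C5 forms, so the nitrogen leaves the carbon with the two hydroxyl groups and ends up on the methylene end of the vinyl group. C3-C5 drops to a single bond, and C9-C3 rises to a double bond. At the saddle point the reacting atoms N1, C9, C3 and C5 form a ring of four atoms. The two hydroxyl groups stay on C9, the amino group keeps its two hydrogens, and the hydrogens on C3 and C5 stay where they are. The three carbons remain joined in the same sequence, C9 to C3 to C5. The product, `[NH2:1][CH2:5][CH:3]=[C:9](O)O`, is new in two places: C9 now bears its two hydroxyl groups and a double bond to C3, and C5 bears two hydrogens and the amino group.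

The geometries come from B3LYP-D3(BJ)/def2-SVP; the barriers, electronic energies in the gas phase, count from the minimum at the reactant end of the path. -1.9 kcal/mol: by so much this step's barrier moves from M06-2X/def2-TZVP, 75.2 kcal/mol, to ωB97M-V/def2-TZVP, 73.3 kcal/mol. Of its class 181 steps are computed alike: for them that move has a median of -1.5 kcal/mol, and eight of ten lie between -2.2 kcal/mol and -0.9 kcal/mol: this step lies inside that span. A next step of this class computed alike: its barrier at M06-2X/def2-TZVP plus the class's median, give or take 0.7 kcal/mol, is what to expect at ωB97M-V/def2-TZVP: it held in eight of ten or more of these steps. This step's own sum, 73.7 kcal/mol, misses its barrier at ωB97M-V/def2-TZVP by 0.4 kcal/mol: within the allowance; without the median added the miss is 1.9 kcal/mol; this step is one of the 181 steps counted.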